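Start with what is drawn. The reactant `[CH2:5]=[CH:6][O:3][CH2:2]/[CH:4]=[CH:8]\c1ccc(C)cc1` is an allyl vinyl ether. C8 carries the para-tolyl ring and is double-bonded to C4. C4 is joined to the methylene C2, and C2 hangs on the ether oxygen O3. On the other side of O3 sits an unsubstituted vinyl group, C6 and the terminal C5. To reach the aldehyde `[CH2:2]=[CH:4][C@@H:8]([CH2:5][CH:6]=[O:3])c1ccc(C)cc1`, C5-C8 forms and O3-C2 breaks. C6-O3 rises to a double bond, C2-C4 rises to a double bond, C5-C6 drops to a single bond, and C4-C8 drops to a single bond. The reacting atoms form a ring of six atoms at the transition state, in a chair shape.

From the structures alone, the forecaster reasoned that trading the ether linkage for a carbonyl group should release energy. It reasoned that the tolyl ring would no longer be conjugated with a double bond in the product, so the release should be trimmed. For the barrier, the forecaster argued that the aryl group would stabilise partial radical or cationic character at C8. The forecaster concluded that the barrier should therefore lie somewhat under that of the unsubstituted parent.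

Now the convention for what comes next: energies are given in electronic energy at ωB97M-V/def2-TZVP//B3LYP-D3(BJ)/def2-SVP in the gas phase, unless something else is named, and a barrier is counted from the reactant at its lowest located minimum. For this saddle point the calculation finds a barrier in electronic energy above the reactant at its lowest located minimum at ωB97M-V/def2-TZVP//B3LYP-D3(BJ)/def2-SVP in the gas phase that comes to 35.9 kcal/mol. On the height of that climb, the blind forecast of 26.0 kcal/mol for the barrier in electronic energy above the reactant at its lowest located minimum at ωB97M-V/def2-TZVP//B3LYP-D3(BJ)/def2-SVP in the gas phase came out 9.9 kcal/mol too low. The product side comes out with a -13.9 kcal/mol reaction energy in electronic energy between the separate, relaxed molecules of the two sides at ωB97M-V/def2-TZVP//B3LYP-D3(BJ)/def2-SVP in the gas phase. The blind forecast of -13.0 kcal/mol for the reaction energy in electronic energy between the separate, relaxed molecules of the two sides at ωB97M-V/def2-TZVP//B3LYP-D3(BJ)/def2-SVP in the gas phase came out 0.9 kcal/mol too high, which counts as a hit.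

The same saddle point can be quoted in other kinds of energy, and it is worth walking through them. With vibrations counted at their lowest level, going from electronic energy to electronic energy with zero-point energy at B3LYP-D3(BJ)/def2-SVP in the gas phase lowers the barrier, counted from the reactant at its lowest located minimum, by 1.8 kcal/mol. As for the enthalpy, going from electronic energy to enthalpy at B3LYP-D3(BJ)/def2-SVP in the gas phase lowers the barrier, counted from the reactant at its lowest located minimum, by 2.1 kcal/mol. The thermal and entropy terms then lead to a barrier in free energy (harmonic, 1 atm) above the reactant at its lowest located minimum at ωB97M-V/def2-TZVP//B3LYP-D3(BJ)/def2-SVP in the gas phase that comes to 35.6 kcal/mol. Treating the soft vibrations differently yields a barrier in free energy (low modes after Grimme, 1 atm) above the reactant at its lowest located minimum at ωB97M-V/def2-TZVP//B3LYP-D3(BJ)/def2-SVP in the gas phase that comes to 35.0 kcal/mol. The standard state of a free energy for dissolved species is a fixed reference concentration of one mole per litre, in place of the reference pressure used for a gas. With that change of reference, going from electronic energy to free energy (harmonic, 1 M) at B3LYP-D3(BJ)/def2-SVP in the gas phase moves the barrier, counted from the reactant at its lowest located minimum, by 0.3 kcal/mol, which counts as about the same.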